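`O=[S@:8]1[O:5][CH2:1][CH:2]=[CH:4][C@@H:9]1c1ccccn1`

The bonds to be broken are C9-S8 and C1-O5, and no bond joins atoms that are unbonded in the reactant: `O=[S@:8]1[O:5][CH2:1][CH:2]=[CH:4][C@@H:9]1c1ccccn1>>O=[S:8]=[O:5].c1ccc(/[CH:9]=[CH:4]/[CH:2]=[CH2:1])nc1`. The step drawn here, read from left to right, is a retro-hetero-Diels-Alder loss of sulfur dioxide from a sultine to a diene. The reactant is a six-membered ring of S8, O5, C1, C2, C4 and C9. S8 is bonded to O5 and C9, carries an exocyclic oxo oxygen, and is drawn as a stereocentre. O5 links S8 to C1, a methylene carbon. C2 and C4 are joined by the one carbon-carbon double bond of this ring. C9, the second stereocentre, bears one hydrogen and a pyridine ring, attached through the carbon next to the pyridine nitrogen. With C9-S8 and C1-O5 broken, the ring opens into two molecules. S8 departs with O5 and the oxo oxygen as sulfur dioxide, in which O5-S8 rises to a double bond. The other product is an open-chain diene: C9-C4 and C2-C1 each rise to a double bond, and C4-C2 drops to a single bond. C1 is now a terminal methylene carbon, and C9 bears its hydrogen and the pyridine ring, which stands trans to C2 across the new double bond. In this class one molecule passes through the saddle point; its barriers here are measured from the reactant at its lowest located minimum, at B3LYP-D3(BJ)/def2-SVP, on that level's own geometries and harmonic frequencies, the gas ideal at 1 atm, 298.15 K. From electronic to Gibbs free energy a barrier adds three changes: zero-point energy, thermal enthalpy, and entropy times minus the temperature. This step has an electronic barrier of 16.0 kcal/mol; in free energy it stands at 14.3 kcal/mol: a correction of -1.7 kcal/mol. By itself the entropy term is -0.2 kcal/mol: on one molecule's way to the saddle point, translation and nearly all rotation stay as they were. Among 324 steps of this class the correction runs from -2.3 kcal/mol to -1.2 kcal/mol in four cases of five, with -1.9 kcal/mol as its median; the step told here lies inside that range. With only the electronic barrier of a further step in hand: take off 1.9 kcal/mol, keep 0.7 kcal/mol as margin; at least four of five counted steps lay inside. On this step the rule predicts 14.1 kcal/mol, the calculation finds 14.3 kcal/mol, 0.2 kcal/mol away, inside the margin.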